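The forecaster first asked what each of the three drawn partners should do. The step in question is `O=C1NCC[C@H]([OH:2])c2ccn(Cc3ccccc3)c21.CN(C)c1cc[n+:6]([C:9](C)=O)cc1.CC(C)C(=O)[O-:3]>>C[C:9](=O)[O:2][C@H]1CCNC(=O)c2c1ccn2Cc1ccccc1.CC(C)C(=O)[OH:3].CN(C)c1cc[n:6]cc1`. In kind, the step is an acyl transfer from an acyl pyridinium ion to an alcohol, with a carboxylate taking the proton. The forecaster saw the drawings, the bonds that change, the method and the questions, and no number. In the drawing the substrate carries O2 and H2 as its hydroxyl group, the acetyl carbon C9 of the pyridinium is bonded to the ring nitrogen N6, and O3 belongs to the isobutyrate. O2-C9 and H2-O3 form, while C9-N6 and O2-H2 break.

The forecaster expected the isobutyrate to act as a general base, with O3 pulling H2 from the hydroxyl group as O2 attacked C9. The forecaster pictured the reactants in the gas phase as a tightly bound ion pair. It reasoned that this attraction would stabilise the reactants considerably. The barrier would then have to pay for partly giving up that attraction and for pyramidalising the acyl carbon. The forecaster judged the acyl pyridinium to be a very strong electrophile. It reasoned that the carboxylate would be a strong base in the gas phase, so that the hydroxyl proton should be largely transferred in the transition state. Such a transfer should give O2 alkoxide-like nucleophilicity. The forecaster judged that the secondary carbinol centre would add no serious penalty. The forecaster inferred a figure for the barrier from these points.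

The forecaster reasoned that neutralising the charges should make the step downhill, and that this should favour a somewhat early transition state for the incoming oxygen. O2-C9 should therefore stand clearly longer than a normal ester single bond. The forecaster argued that the developing tetrahedral carbon would weaken C9-N6, a bond it thought long and weak in the acyl pyridinium. C9-N6 should therefore be stretched well beyond its length in that reactant. The two partial bonds should be similar in extent, with the leaving group still attached.

The source of the structures and energies is OrbMol v2, which is a neural network potential. The potential mimics ωB97M-V with def2-TZVPD. A small network taught on like steps at the potential's target DFT level corrected each electronic energy. Counting starts at the reactant-side minimum, in gas-phase electronic energy; at the reactant end the molecules lie together as a single complex. The computed step has a barrier that comes to 10.5 kcal/mol. The blind forecast of 11.0 kcal/mol for the barrier lay 0.5 kcal/mol too high. The energy balance of the step is an energy of reaction of -11.2 kcal/mol, between the minima at either end, with the products together as one complex. The start is one located arrangement of the partners, in one conformer, which need not be the lowest.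

Now the geometry. GFN2-xTB yielded the Wiberg bond orders. The hydroxyl group of the substrate has O2-H2 at 1.01 Å at the path's start. The acid among the products has H2-O3 at 0.98 Å at the product end. The optimised transition state has O2-H2 measuring 1.38 Å at the saddle and H2-O3 measuring 1.09 Å at the saddle point. Its bonds to H2 carry O2-H2 with a bond order of 0.25 and H2-O3 with a bond order of 0.59.

In the product the ester has O2-C9 measuring 1.37 Å at the product end of the path. The transition state shows O2-C9 with a bond order of 0.35 in the transition structure and O2-C9 measuring 1.98 Å at the saddle point. The forecast of 1.78 Å for O2-C9 turned out 0.20 Å too short.

In the reactants the acyl pyridinium has C9-N6 of length 1.46 Å at the start of the path. The transition state shows C9-N6 with a bond order of 0.82 at the transition state and C9-N6 measuring 1.53 Å in the transition state. The forecast of 1.70 Å for C9-N6 lay 0.17 Å too long. By both length and bond order, the two partial bonds to C9 are less similar in extent than the forecaster guessed, with C9-N6 the fuller bond. Zero-point energy is left out of the electronic energies, and a hydrogen moves in this step. The path ends with the pyridine off the carbon, and a shallow adduct in between cannot be ruled out at the reference level.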